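Groups at the reacting atoms, straight off the drawing: `[CH:5]#[N+:9][CH2-:3].CC/[CH:2]=[CH:6]/C=O>>CC[C@@H:2]1[CH2:3][N:9]=[CH:5][C@H:6]1C=O`. As drawn, from left to right, this step is a 1,3-dipolar cycloaddition of a nitrile ylide to an alkene. C2 carries an ethyl group and C6 an aldehyde group, and these two carbons share a double bond, drawn trans, with one hydrogen on each. The partner is therefore an unsaturated aldehyde. In the ylide, C5 is a terminal carbon with one hydrogen, triple-bonded to N9, which bears a formal plus charge. C3 is a methylene end on N9 with a formal minus charge. The product is a neutral five-membered ring holding one nitrogen atom. New on the product side are C5-C6 and C3-C2. C6-C2 drops to a single bond. The triple bond at N9 is drawn double in the product, and no bond is gone outright. C2 and C6 are drawn as stereocentres in the product. The geometries come from B3LYP-D3(BJ)/def2-SVP and stay the same at both levels; the comparison is of electronic energies in the gas phase; reaction energies are differences between the separate, relaxed molecules of the two sides. From B3LYP-D3(BJ)/def2-SVP to ωB97M-V/def2-TZVP this step's reaction energy goes from -64.7 kcal/mol to -71.1 kcal/mol, a shift of -6.4 kcal/mol. Within the class, over 262 counted steps, the median shift is -6.6 kcal/mol and eight of ten fall between -7.9 kcal/mol and -5.8 kcal/mol; among those counted, this step lies inside that span. As to a further step of the class, take 6.6 kcal/mol off the value at B3LYP-D3(BJ)/def2-SVP, and the result estimates its reaction energy at ωB97M-V/def2-TZVP, with a margin of 1.3 kcal/mol, that span's farthest reach from its median; it is the shift's spread that the margin measures: how near either level comes to the true value is another matter. This step by the rule: -64.7 kcal/mol less 6.6 kcal/mol comes to -71.3 kcal/mol, against -71.1 kcal/mol at ωB97M-V/def2-TZVP; the difference, 0.2 kcal/mol, is inside the margin.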